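Good morning, everyone; here is today's step on the board: `COc1ccc([C:5]2=[CH:2][C:1](=O)[C@@H:4]2F)cc1>>COc1ccc(/[C:5]([CH:2]=[C:1]=O)=[CH:4]\F)cc1`. What sits on the reacting atoms? C1 is the carbonyl carbon and carries the oxygen. C4 is bonded to C1 on one side and carries a fluorine and a hydrogen; it is the one saturated carbon of the ring. C2 is bonded to C1 on the other side and carries a single hydrogen. C5 stands between C2 and C4 and carries the para-methoxyphenyl group.

How big is the ring on the left? Count round it and you reach four carbons, so you are looking at a cyclobutenone. And where is its double bond? It joins C2 and C5, on the side of the ring away from the fluorine-bearing carbon's hydrogen-and-fluorine pair, and you can see that the aryl group stands on one end of it.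

Now turn to the right-hand side, `COc1ccc(/[C:5]([CH:2]=[C:1]=O)=[CH:4]\F)cc1`. What has become of the ring? It is open. C1 now ends a ketene unit, bonded doubly to its oxygen and doubly to C2. C4 is a terminal vinyl carbon, doubly bonded to C5, and it keeps its fluorine and its hydrogen. The para-methoxyphenyl group stays on C5 throughout.

Which bonds must change to get you from left to right? C1-C4 breaks. C1-C2 rises to a double bond. C5-C4 rises to a double bond. C2-C5 drops to a single bond. Count them up: one bond breaks, none forms, and three change order, with one molecule going in and one isomer coming out.

So how high is the barrier to this opening? Each number in a solvent rests on single points at the gas-phase geometries, in electronic energy at B3LYP-D3(BJ)/def2-SVP, and is set against the gas phase; the barrier is counted from the minimum at the reactant end of the path; up to 0.5 kcal/mol counts as about the same. The calculation finds a barrier of 22.6 kcal/mol in the gas phase. In acetonitrile the conductor-like model raises the barrier by 2.2 kcal/mol and SMD raises it by 2.8 kcal/mol. In toluene the conductor-like model raises the barrier by 1.2 kcal/mol and SMD raises it by 1.9 kcal/mol. Of the two solvents in the conductor-like model, acetonitrile gives the higher barrier, by 1.0 kcal/mol. By charge is meant the IAO charge. The labelled atoms are the carbonyl carbon C1, the vinylic carbons C2 and C5 and the fluorine-bearing carbon C4, and at them C1-C4 breaks, C1-C2 and C5-C4 rise to double bonds, and C2-C5 drops to a single bond. Signs aside, the labelled atoms bear about as much charge at the transition state as at the reactant end of the path. Of every 100 steps computed alike whose labelled atoms bear about as much charge, signs aside, at the transition state, acetonitrile in the conductor-like model lowers the barrier in 51, leaves it about the same in 33 and raises it in 16: this step is one of the 16 with the higher barrier; in SMD acetonitrile raises this step's barrier.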